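The question is how high the barrier of the step below stands and what its transition state looks like, judged from the structures alone and then by the calculation.

The forecaster could see the structures, the bonds that change, the level, the medium and what was asked; it could see no number of the calculation. The step is drawn as `C[C:5]([O:2][C@@H:7](c1ccccc1F)[CH:6]=[CH2:3])=[NH:4]>>C[C:5](=[O:2])[NH:4][CH2:3]/[CH:6]=[CH:7]\c1ccccc1F`. As drawn, from left to right, this step is a [3,3]-sigmatropic rearrangement of an allylic imidate to an amide (the Overman type).

In the reactant, C5 carries a methyl group, has a double bond to N4 and a single bond to O2. O2 is joined to C7, which bears the fluorophenyl ring and is also joined to C6, and C6 has a double bond to the terminal carbon C3. From left to right, N4-C3 forms and O2-C7 breaks. C5-O2 rises to a double bond and N4-C5 drops to a single bond. C7-C6 rises to a double bond and C6-C3 drops to a single bond. The reacting atoms N4, C5, O2, C7, C6 and C3 form a ring of six atoms. In the product, the aryl ring stands on the alkene carbon C7, and C3 is a methylene carbon joined to the amide nitrogen N4.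

The forecaster judged the imidate nitrogen moderately nucleophilic. From that it inferred a barrier in the ordinary range for a thermal step of this kind. The forecaster reasoned that the aryl ring would stabilise positive charge building at C7 as O2-C7 stretched. The forecaster thought the ortho fluorine should temper this slightly, but it judged the benzylic effect the stronger one. The forecaster pictured a transition state with both partial bonds long, and it expected N4-C3 to be a bit longer than O2-C7. The forecaster concluded that the transition state should lie centrally between reactant and product, since each of the two bonds should have gone an equal part of its way.

The calculation takes up the same questions in turn, and the height of the climb comes first. For the energies, unless something else is named, barriers are counted from the reactant at its lowest located minimum and given in electronic energy, in the gas phase, at ωB97M-V/def2-TZVP//B3LYP-D3(BJ)/def2-SVP. This step has a 43.3 kcal/mol barrier above the reactant at its lowest located minimum, in electronic energy at ωB97M-V/def2-TZVP//B3LYP-D3(BJ)/def2-SVP in the gas phase. The blind forecast of 27.0 kcal/mol for the barrier in electronic energy above the reactant at its lowest located minimum at ωB97M-V/def2-TZVP//B3LYP-D3(BJ)/def2-SVP in the gas phase was 16.3 kcal/mol too low. The energy balance of the whole step is a reaction energy of -18.0 kcal/mol between the reactant and the product, each at its lowest located minimum, in electronic energy at ωB97M-V/def2-TZVP//B3LYP-D3(BJ)/def2-SVP in the gas phase.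

Next comes the geometry of the saddle point. It is a chair, with the six atoms of the ring in which the bonds form and break lying roughly as in the chair form of cyclohexane, and it has a single imaginary frequency of 396i cm-1. The bond that breaks comes first: the path opens with O2-C7 measuring 1.44 Å at the reactant end of the path and reaches the saddle point with O2-C7 measuring 1.95 Å at the transition state. The forecast of 2.02 Å for O2-C7 was 0.07 Å too long, which counts as a hit. For the new bond, the path ends with N4-C3 measuring 1.45 Å at the product end of the path, while the saddle point has N4-C3 measuring 2.28 Å at the transition state. The forecast of 2.20 Å for N4-C3 was 0.08 Å too short, which counts as a hit.

How far has the bonding itself moved at that point? Charges are IAO charges and bond orders are Wiberg bond orders in the IAO basis, at B3LYP-D3(BJ)/def2-SVP. The two bonds that form and break appear as O2-C7 with a bond order of 0.40 at the transition state and N4-C3 with a bond order of 0.26. Around C5 the ring has C5-O2 with a bond order of 1.31 and N4-C5 with a bond order of 1.58. Along the allyl carbons it has C7-C6 with a bond order of 1.32 and C6-C3 with a bond order of 1.59. The charge on the ring's oxygen runs from -0.35 e on O2 at the reactant end of the path to -0.47 e on O2 at the transition state. The ring's nitrogen goes from -0.51 e on N4 at the reactant end of the path to -0.46 e on N4 at the transition state.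

Along the path the bonds change in one stage. N4-C3 has covered 26% of the way to its product bond order at the transition state, and O2-C7 has covered 55% of the way to its product bond order. By this measure O2-C7 is further along, so the forecast that each bond would have gone an equal part of its way does not hold. Of the stretching of the two forming and breaking bonds in the imaginary mode, O2-C7 makes up 53%. On average the two forming and breaking bonds stand at 40% of their change in bond order at the transition state, and the saddle point has a synchronicity of 0.63 at the transition state. As to where the saddle point lies on the path, the blind forecast that the transition state would be central holds: the saddle point is central.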